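The drawing `CC(C)[C:8]([C-:6](S(C)(=O)=O)[N+:1](C)=[CH2:5])=[O:7]>>CC(C)[C:8]1=[C:6](S(C)(=O)=O)[N:1](C)[CH2:5][O:7]1` places a methylsulfonyl group and an isobutyryl group on one carbon, C6, and a methyl group on the neighbouring nitrogen, N1.

The step drawn here, read from left to right, is a ring closure of an acyl azomethine ylide to a 4-oxazoline.

In the reactant `[CH2:5]=[N+:1](C)[C-:6]([C:8](=[O:7])C(C)C)S(C)(=O)=O`, N1 carries the formal positive charge and C6 the formal negative charge. N1 is joined by a double bond to C5, a methylene end with two hydrogens. C8 is the carbonyl carbon of the isobutyryl group: it bears the isopropyl group, is joined to C6 by a single bond and holds O7 by a double bond. C5 and O7 stand at the two ends of the open chain of atoms C5, N1, C6, C8 and O7. The new bond C5-O7 forms between these ends. N1-C5 drops to a single bond, C8-O7 drops to a single bond, and C6-C8 rises to a double bond. The product `CC(C)[C:8]1=[C:6](S(C)(=O)=O)[N:1](C)[CH2:5][O:7]1` has a five-membered ring in which C5 stands between N1 and O7, and it carries no formal charges.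

As its zero a barrier has the reactant at its lowest located minimum; every barrier here is an electronic energy at B3LYP-D3(BJ)/def2-SVP; a solvent model enters by single points alone, on the geometries optimised in the gas phase. For this step the calculation gives a barrier of 2.3 kcal/mol in the gas phase and of 3.3 kcal/mol in a conductor-like polarizable continuum model of toluene; the shift with the change of medium is +1.0 kcal/mol. Across the 43 steps counted in this class, the shifts centre on a median of +0.6 kcal/mol, with eight of ten inside +0.2 kcal/mol to +1.0 kcal/mol; this step, itself counted, lies at the upper edge of that span. Where a further step of this class comes in, its barrier in the gas phase plus 0.6 kcal/mol stands for the one in the conductor-like model of toluene, plus or minus 0.4 kcal/mol (so far does the span reach from its median); the margin speaks of the shift alone and leaves open whether the continuum model is right; more than half of the median shift is margin here (0.4 kcal/mol of 0.6 kcal/mol): the direction carries to a further step, the size much less so. This step's barrier by the rule is 2.3 kcal/mol plus 0.6 kcal/mol, which is 2.9 kcal/mol; the barrier computed in the conductor-like model of toluene is 3.3 kcal/mol, so that 0.4 kcal/mol lies between the two, inside the margin; with nothing added the gap would be 1.0 kcal/mol.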